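Exam question: starting from the structures alone, trace the reaction `C/[N:8]=[N+:3](\C)[N-:4]C.C[C:1]#[CH:5]>>C[N:8]1[N:3](C)[N:4](C)[C:1](C)=[CH:5]1` from its reactant end to its product end, and state where the transition state lies and how high the barrier is.

At the reactant end stand two molecules. The first, `C/[N:8]=[N+:3](\C)[N-:4]C`, is a chain of three nitrogens, N8, N3 and N4, and each of the three carries a methyl group. N8 is joined to N3 by a double bond and N3 to N4 by a single bond; N3 bears the formal positive charge and N4 the formal negative charge. The second, `C[C:1]#[CH:5]`, is a three-carbon alkyne: C1 and C5 are joined by the triple bond, C1 carries a methyl group and C5 carries a hydrogen. No bond links the two molecules at this end.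

As drawn, from left to right, this step is a 1,3-dipolar cycloaddition of an azimine to an alkyne.

Reading the two sides of the drawing against each other, two bonds form: N8-C5 and N4-C1. These new bonds join the two ends of the nitrogen chain to the two alkyne carbons, so a ring closes. The ring in `C[N:8]1[N:3](C)[N:4](C)[C:1](C)=[CH:5]1` has five atoms: N8, N3, N4, C1 and C5. In that ring C1 and C5 are joined by a double bond and N8 and N3 by a single bond, and the formal charges of the chain are gone.

The drawing leaves open where the transition state lies on the path, how high the barrier is, and what the new bonds look like at given points. For all that comes now, energies are given in electronic energy at B3LYP-D3(BJ)/def2-SVP in the gas phase, unless something else is named, and a barrier is counted from the complex of the two partners. Likewise, by bond order is meant the Wiberg bond order in the IAO basis, by charge the IAO charge. Along the path the bonds change in one stage.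

Where does the transition state lie? The transition state comes at 41% of the stretch of the path in which the bonds change. Judged by how far the bond changes have come, the transition state is early.

How high is the barrier? The transition state carries a barrier of 22.6 kcal/mol in electronic energy above the complex of the two partners at B3LYP-D3(BJ)/def2-SVP in the gas phase, beside a barrier of 25.1 kcal/mol in electronic energy above the complex of the two partners at ωB97M-V/def2-TZVP//B3LYP-D3(BJ)/def2-SVP in the gas phase.

How long are N8-C5 and N4-C1 at the middle of the stretch, and what bond orders do they carry? 50% into the stretch of the path in which the bonds change, the electronic energy at B3LYP-D3(BJ)/def2-SVP in the gas phase stands at 21.3 kcal/mol above the complex of the two partners; N8-C5 is 1.99 Å long (bond order 0.51), N4-C1 is 2.12 Å long (0.43).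

The atoms to look at remain N8, C5, N4 and C1. 96% into that stretch the energy stands at -26.8 kcal/mol; N8-C5 is 1.50 Å long (bond order 1.03), N4-C1 is 1.59 Å long (0.91).

At 96% of that stretch the path is not yet at its end: the energy there lies 12.6 kcal/mol above the minimum at the product end of the path. The calculation gives a -39.4 kcal/mol reaction energy in electronic energy between the minima at the two ends of the path at B3LYP-D3(BJ)/def2-SVP in the gas phase.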